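In `[CH:8]#[CH:4].c1ccc(O[BH:5]Oc2ccccc2)cc1>>c1ccc(O[B:5](Oc2ccccc2)[CH:8]=[CH2:4])cc1`, the bonds to be made are C8-B5 and C4-H5, and the bond to be broken is B5-H5. As drawn, from left to right, this step is a hydroboration of an alkyne by a free monomeric borane, boron and hydrogen adding to one side over four centres. The left side holds two molecules. One is ethyne, `[CH:8]#[CH:4]`: two carbons, C8 and C4, joined by a triple bond, each bearing one hydrogen. As drawn, these two carbons are alike, and the labels alone tell them apart. The other molecule is diphenoxyborane, `[BH:5](Oc1ccccc1)Oc1ccccc1`, in which B5 has three neighbours: H5 and two oxygens. Each oxygen carries a phenyl group, and each phenyl group is a six-membered ring. The four centres are C8, C4, B5 and H5. No atom on either side carries a formal charge. The right side holds one molecule, `[CH2:4]=[CH:8][B:5](Oc1ccccc1)Oc1ccccc1`, an ethenyl group attached to boron. B5 again has three neighbours, the two oxygens and C8, with C8 in the place that H5 held. H5 passes from B5 to C4. C8 bears its own hydrogen and B5, while C4 bears its own hydrogen and the former H5, which makes C4 a methylene end. Counted at the carbons, the left side has two hydrogens and the right side three. C8-C4 is drawn as a triple bond on the left and as a double bond on the right. The geometries come from B3LYP-D3(BJ)/def2-SVP and stay the same at both levels; each reaction energy is taken between the separate, relaxed molecules of the two sides; all energies are electronic energies in the gas phase. At M06-2X/def2-TZVP this step's reaction energy is -48.7 kcal/mol; at ωB97M-V/def2-TZVP it is -50.5 kcal/mol: the reaction energy shifts by -1.8 kcal/mol. Among the 155 steps counted for this class, the median shift is -1.9 kcal/mol, with eight of ten between -2.3 kcal/mol and -1.5 kcal/mol; this step is among those counted and lies inside that span. On a further step of the class, its reaction energy at M06-2X/def2-TZVP less 1.9 kcal/mol stands for the one at ωB97M-V/def2-TZVP; 0.4 kcal/mol is the margin, as far as that span reaches from the median; that margin is on the change of level alone. Applied to this step, the rule turns -48.7 kcal/mol into -50.6 kcal/mol (less 1.9 kcal/mol), against -50.5 kcal/mol at ωB97M-V/def2-TZVP; the two values lie 0.1 kcal/mol apart, inside the margin; if the 1.9 kcal/mol is left out, the gap comes to 1.8 kcal/mol.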